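`C/[N:1]=[N+:2](\C)[N-:5]C(=O)C(F)(F)F.c1coc([C:6]#[CH:8])n1>>C[N:1]1[N:2](C)[N:5](C(=O)C(F)(F)F)[C:6](c2ncco2)=[CH:8]1`

`COC(=O)[N-:5]/[N+:2](C)=[N:1]/C.c1coc([C:6]#[CH:8])n1>>COC(=O)[N:5]1[N:2](C)[N:1](C)[CH:8]=[C:6]1c1ncco1`

Taken from left to right as drawn, the one reaction is a 1,3-dipolar cycloaddition of an azimine to an alkyne and so is the other.

The trifluoroacetyl member and the methoxycarbonyl member share the alkyne on the left-hand side: C6 and C8 are joined by a triple bond, C8 carries a hydrogen, and C6 carries an oxazole ring. They also share a chain of three nitrogen atoms, N1, N2 and N5. N1 and N2 each bear a methyl group, N1-N2 is drawn as a double bond, N2 has a positive formal charge and N5 a negative one. The right-hand side of each member is a single molecule built on a five-membered ring that runs through N1, N2, N5, C6 and C8. Two bonds form in closing this ring: N1-C8 and N5-C6. No bond breaks as drawn, but N1-N2 drops to a single bond, C8-C6 drops to a double bond, and the two formal charges are gone. The one changed group stands on N5. In the trifluoroacetyl member it is a trifluoroacetyl group and in the methoxycarbonyl member a methoxycarbonyl group, each bound to N5 through its carbonyl carbon. On the left-hand side this group sits on the negatively charged end of the nitrogen chain. On the right-hand side it sits on the ring atom N5, directly on one of the two new bonds and next to C6.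

The four reaction energies are electronic energies, computed for the gas phase; the same structures, those optimised at B3LYP-D3(BJ)/def2-SVP, are used at both levels; both reaction energies are defined alike: the difference between the separate, relaxed molecules of the two sides, with the left-hand side subtracted; reaction energies are ranked with their signs, the more negative being the lower, and not ranked at 1.0 kcal/mol or less apart.

For the reaction energy at M06-2X/def2-TZVP the calculation returns -60.8 kcal/mol for the trifluoroacetyl member and -62.5 kcal/mol for the methoxycarbonyl member; the methoxycarbonyl member's reaction energy is the lower of the two, by 1.7 kcal/mol.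

The reaction energies at ωB97M-V/def2-TZVP are -64.0 kcal/mol (the trifluoroacetyl member) and -65.1 kcal/mol (the methoxycarbonyl member); the two differ by 1.1 kcal/mol, with the methoxycarbonyl member the lower.

On paper, the methoxycarbonyl member's reaction forwards and the trifluoroacetyl member's backwards add up to an exchange, whose energy is the methoxycarbonyl member's reaction energy less the trifluoroacetyl member's.

On going from M06-2X/def2-TZVP to ωB97M-V/def2-TZVP the reaction energy of the trifluoroacetyl member shifts by -3.2 kcal/mol, the one of the methoxycarbonyl member by -2.6 kcal/mol; the difference reads -1.7 kcal/mol at M06-2X/def2-TZVP and -1.1 kcal/mol at ωB97M-V/def2-TZVP and so changes by 0.6 kcal/mol.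

In this class, where 570 pairs of 377 reactions are counted, signs aside, the median is 2.8 kcal/mol for a reaction energy's shift and 0.3 kcal/mol for a difference's change, and 0.7 kcal/mol bounds the change in eight pairs out of ten; 473 pairs can be ranked at M06-2X/def2-TZVP, and at ωB97M-V/def2-TZVP the ranking is unchanged in 444, reversed in none and lost, as too close, in 29; that count includes this pair.

On a further pair from this class, no correction is applied: the difference at M06-2X/def2-TZVP is taken over at ωB97M-V/def2-TZVP, and eight times out of ten that misses by 0.7 kcal/mol or less; the lower member stays the lower in 444 of 473 pairs that can be ranked; one reaction energy alone shifts by 2.8 kcal/mol in the median, at least double the 0.3 kcal/mol of a difference; whether either level is right in itself, these counts do not say.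

Carried over unchanged, this pair's difference would be off by 0.6 kcal/mol, within the 0.7 kcal/mol allowed; and the methoxycarbonyl member keeps the lower reaction energy from M06-2X/def2-TZVP to ωB97M-V/def2-TZVP.

How often such an estimate holds was counted on some computed cases of the class; for further cases it may hold less often.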